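Two amino groups on one end of a carbon-carbon double bond, a methylene on the other end, and beyond that methylene a ketone carrying a vinyl group: those are the groups around the reacting atoms in `C=[CH:6][C:9](=O)C[CH:4]=[C:8](N)N>>C=[CH:6][C:8](N)(N)[C@H:4]1C[C:9]1=O`. By its class are meant the steps of two public data sets, computed anew, that share its pattern of bonds formed, broken and changed in order between the same elements.

The reactant is one open chain. C8 is the alkene carbon with both amino groups, and it bears no hydrogen. C4 is its double-bond partner, with one hydrogen, and it is joined to the methylene carbon. That methylene carbon is joined to C9, the carbonyl carbon. C9 carries the oxygen and, on its other side, C6, the inner carbon of the vinyl group. C6 bears one hydrogen and the terminal methylene end of the vinyl group.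

Four bonds change, all of them between carbons. C9-C6 breaks, so the vinyl group leaves the carbonyl carbon. C8-C6 forms, so that vinyl group ends up on the carbon with the two amino groups. C9-C4 forms, and C8-C4 drops to a single bond. No hydrogen changes place, and the oxygen and both nitrogens keep their bonds. At the saddle point the reacting atoms form a ring of four atoms: C4, C6, C8 and C9.

What is new in the product, `C=[CH:6][C:8](N)(N)[C@H:4]1C[C:9]1=O`, is a cyclopropanone: a ring of three carbons made up of C4, the methylene carbon and C9, with the oxygen still on C9. C8 now bears both amino groups, the vinyl group and C4.

Both barriers are electronic energies in the gas phase, counted from the minimum at the reactant end of the path, on geometries from B3LYP-D3(BJ)/def2-SVP. 82.8 kcal/mol at M06-2X/def2-TZVP, 83.5 kcal/mol at ωB97M-V/def2-TZVP: this step's barrier moves by +0.7 kcal/mol between the two. Eight of ten of the 256 steps of its class computed alike show a move between -0.4 kcal/mol and +2.1 kcal/mol, with a median of +0.8 kcal/mol: this step lies inside that span. The barrier at M06-2X/def2-TZVP with the class's median added came within 1.3 kcal/mol of the barrier at ωB97M-V/def2-TZVP in eight of ten or more of these steps: allow for as much on a next step of the class. This step's own sum, 83.6 kcal/mol, misses its barrier at ωB97M-V/def2-TZVP by 0.1 kcal/mol: within the allowance; with nothing added the two barriers lie 0.7 kcal/mol apart; this step is one of the 256 steps counted.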